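A: Here is the step as drawn: `c1(ccc(cc1)[C:6]1c2ccc(O)cc2[CH2:5][C:7]=1c1ccccc1)O.c1c2c(ccc1)C(=O)[N:9]([O:8])C2=O>>c1(ccc([C:6]2=[C:7](c3ccccc3)[CH:5]c3cc(O)ccc32)cc1)O.C1([N:9]([OH:8])C(=O)c2ccccc12)=O`

B: What do you read off the left side?

A: C5 carries H5 and is bonded to C7. C6 and C7 share the ring double bond, C7 bears a phenyl group and C6 a hydroxyphenyl group. In the phthalimide oxyl, O8 is the radical centre on N9, and N9 stands between two carbonyl groups.

B: Which bonds are drawn as changing?

A: H5-O8 forms and C5-H5 breaks. In kind, the step is a hydrogen atom transfer to the phthalimide N-oxyl radical.

B: What did the forecast make of these structures?

A: The forecaster had the drawings, the changing bonds, the method and the questions, and no number. The forecaster reasoned that C5 was benzylic to the fused ring and allylic to the C6-C7 double bond. It reasoned that losing H5 would give a radical spread over the five-membered ring, the fused ring and the aryl groups, but it was mistaken about the phenyl group, which sits on C7, the middle carbon of the allyl unit, and takes almost none of the spin. It expected the hydroxyl groups to add electron density, which should suit the electrophilic oxyl radical.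

B: And the energy balance of the bonds?

A: The forecaster thought the carbon-hydrogen bond unusually weak and the new oxygen-hydrogen bond fairly strong. The forecaster inferred an exothermic step and an early transition state.

B: What would that mean for the two lengths?

A: C5-H5 should be only modestly stretched. H5-O8 should stay somewhat longer than C5-H5. The forecaster thought that a hydrogen moving between heavy atoms would stay fairly central, so the two lengths should not differ greatly.

B: What went into the height of the barrier?

A: The forecaster reasoned that partners held as an associated pair would lose little translational entropy. It expected the lost zero-point energy of the carbon-hydrogen stretch to lower the barrier slightly, and that stiffening of soft modes would raise the free energy a little.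

B: Now the calculation.

A: Both energies and geometries were obtained with a neural network potential, OrbMol v2. The potential was fitted to ωB97M-V with def2-TZVPD. A small network taught on like steps at the potential's target DFT level adjusted the electronic energies and left the geometries unchanged. The scale is gas-phase free energy (low modes treated after Grimme, 1 atm and 298 K), from the partners' complex.

B: How high is the step?

A: The step has a barrier of 15.7 kcal/mol. The blind forecast of 7.0 kcal/mol for the barrier lies 8.7 kcal/mol under the calculated value. The start is one located arrangement of the partners, in one conformer, which need not be the lowest.

B: And the balance between the two sides?

A: The computation finds a reaction energy that comes to -6.6 kcal/mol between the two end minima, where the products remain together as one complex.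

B: What happens in the bonds around the hydrogen?

A: Next to C5, the structures show a C7-C5 length of 1.51 Å at the reactant end of the path, C7-C5 at 1.46 Å at the transition state and C7-C5 at 1.38 Å at the product end of the path. The ring double bond has C6-C7 measuring 1.35 Å at the path's start, C6-C7 at 1.39 Å in the transition structure and C6-C7 at 1.43 Å at the end of the path.

B: And on the oxyl?

A: There the computed values are N9-O8 at 1.25 Å in the path's first minimum, N9-O8 at 1.31 Å at the transition state and N9-O8 at 1.36 Å at the end of the path.

B: Now the carbon side of the transfer.

A: The carbon side has a C5-H5 separation of 1.09 Å at the reactant end of the path and C5-H5 at 1.24 Å in the transition structure. The guess of 1.25 Å for C5-H5 is 0.01 Å longer than the calculated value.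

B: The oxygen side?

A: The oxygen side has H5-O8 at 0.97 Å at the end of the path and H5-O8 at 1.36 Å at the transition state. The guess of 1.31 Å for H5-O8 is 0.05 Å shorter than the calculated value. The thermal terms stem from the potential without the correction.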